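`FC(F)(F)[C:2](=[O:7])[N-:1][N+:6]#[C:8]c1ccccc1`

A trifluoromethyl group sits on C2 and a phenyl group on C8, and these are the two substituents on the reacting atoms in the step as drawn: `FC(F)(F)[C:2](=[O:7])[N-:1][N+:6]#[C:8]c1ccccc1>>FC(F)(F)[c:2]1[o:7][c:8](-c2ccccc2)[n:6][n:1]1`. As drawn, from left to right, this step is a ring closure of an N-acyl nitrile imine to a 1,3,4-oxadiazole.

Reactant, atom by atom. C2 is a carbonyl carbon: it has a double bond to O7, a single bond to N1, and the carbon of the trifluoromethyl group as its third neighbour. N1 bears the formal negative charge and has two neighbours, C2 and N6, with no hydrogen on it. N6 bears the formal positive charge and is triply bonded to C8. C8 has two neighbours, N6 and a carbon of the phenyl ring. So O7, C2, N1, N6 and C8 form an open chain with O7 at one end and C8 at the other, and the molecule is neutral overall, with its two opposite formal charges on neighbouring nitrogens.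

One bond forms: C8-O7, which joins the two ends of that chain. No bond breaks, no atom leaves and no hydrogen moves. C2-O7 drops to a single bond. N1-C2 rises to a double bond. The triple bond C8-N6 becomes a double bond.

What is new in the product is a five-membered ring of one oxygen, two nitrogens and two carbons, with no formal charge left. O7 now bears two carbons, C2 and C8.

The geometries come from B3LYP-D3(BJ)/def2-SVP; the barriers, electronic energies in the gas phase, count from the reactant at its lowest located minimum. The barrier of this step: 9.3 kcal/mol at M06-2X/def2-TZVP; 5.9 kcal/mol at ωB97M-V/def2-TZVP; the move, -3.4 kcal/mol. The class's own record, 44 steps computed alike: a median move of -3.3 kcal/mol, eight of ten from -3.6 kcal/mol to -3.2 kcal/mol: this step lies inside that span. In eight of ten or more of these steps the class's median, added to the barrier at M06-2X/def2-TZVP, gave the barrier at ωB97M-V/def2-TZVP to within 0.3 kcal/mol: on a next step of the class computed alike allow for that much. For this step too the sum came within the allowance: 6.0 kcal/mol, 0.1 kcal/mol from its barrier at ωB97M-V/def2-TZVP.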